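`C[CH2:3][OH:5].C/[N:9]=[CH:7]/c1ccco1`

C3 of the alcohol `C[CH2:3][OH:5]` carries a methyl group, the oxygen O5 and the hydrogen H3, and O5 carries H5. The imine `C/[N:9]=[CH:7]/c1ccco1` has a methyl group on N9 and a furan ring on C7. The two meet in the step `C[CH2:3][OH:5].C/[N:9]=[CH:7]/c1ccco1>>C[CH:3]=[O:5].C[NH:9][CH2:7]c1ccco1`. The step drawn here, read from left to right, is an uncatalysed transfer of two hydrogens from an alcohol to an imine. The bonds H3-C7 and H5-N9 form, while H3-C3 and O5-H5 break. C3-O5 rises to a double bond and C7-N9 drops to a single bond.

The forecaster reasoned that the carbonyl was the stronger pi system. The forecaster thought that conjugation with the furan ring would make the imine less ready for reduction. The forecaster expected a downhill step all the same. On the barrier, the forecaster judged that H3 would have to move as a hydride-like unit with neither metal nor acid to polarize the imine. The forecaster argued that the alcohol oxygen was only weakly acidic and that the imine nitrogen was only moderately basic. The forecaster thought that the furyl group would make C7 a weaker hydride acceptor and that this would push the barrier up.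

A number for this climb needs a convention. Here the level is ωB97M-V/def2-TZVP//B3LYP-D3(BJ)/def2-SVP in the gas phase, energies are told in electronic energy and a barrier is measured from the separated molecules, save where something else is named. The calculation yields a 29.1 kcal/mol barrier at ωB97M-V/def2-TZVP//B3LYP-D3(BJ)/def2-SVP in the gas phase, in electronic energy, above the separated molecules. The blind forecast of 40.0 kcal/mol for the barrier in electronic energy above the separated molecules at ωB97M-V/def2-TZVP//B3LYP-D3(BJ)/def2-SVP in the gas phase turned out 10.9 kcal/mol too high.

This figure is one of several for the same saddle point. With zero-point energy, the saddle point stands at a 27.3 kcal/mol barrier at ωB97M-V/def2-TZVP//B3LYP-D3(BJ)/def2-SVP in the gas phase, in electronic energy with zero-point energy, above the separated molecules. Enthalpy brings a 26.5 kcal/mol barrier at ωB97M-V/def2-TZVP//B3LYP-D3(BJ)/def2-SVP in the gas phase, in enthalpy, above the separated molecules.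

The free energy of activation is the free energy of the saddle point minus that of the reactants, at a stated temperature and standard state. The harmonic treatment gives a 39.5 kcal/mol barrier at ωB97M-V/def2-TZVP//B3LYP-D3(BJ)/def2-SVP in the gas phase, in free energy (harmonic, 1 atm), above the separated molecules. Changing the standard state brings a 37.6 kcal/mol barrier at ωB97M-V/def2-TZVP//B3LYP-D3(BJ)/def2-SVP in the gas phase, in free energy (harmonic, 1 M), above the separated molecules. The low modes treated after Grimme give a 40.1 kcal/mol barrier at ωB97M-V/def2-TZVP//B3LYP-D3(BJ)/def2-SVP in the gas phase, in free energy (low modes after Grimme, 1 atm), above the separated molecules. Their counterpart for the other standard state is a 38.2 kcal/mol barrier at ωB97M-V/def2-TZVP//B3LYP-D3(BJ)/def2-SVP in the gas phase, in free energy (low modes after Grimme, 1 M), above the separated molecules.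

The structures can also be kept while the level changes. Level after level on the same structures (the saddle point and the minima on both sides, from B3LYP-D3(BJ)/def2-SVP), the barrier in electronic energy above the separated molecules in the gas phase reads 19.2 kcal/mol at B3LYP-D3(BJ)/def2-SVP, 26.9 kcal/mol at M06-2X/6-31G(d), 29.5 kcal/mol at M06-2X/def2-TZVP, 27.4 kcal/mol at ωB97X-D/def2-TZVP and 29.1 kcal/mol at ωB97M-V/def2-TZVP. Step by step, from B3LYP-D3(BJ)/def2-SVP to M06-2X/6-31G(d)//B3LYP-D3(BJ)/def2-SVP the barrier, counted from the separated molecules, rises by 7.7 kcal/mol; both barriers are in electronic energy in the gas phase. Next, from B3LYP-D3(BJ)/def2-SVP to M06-2X/def2-TZVP//B3LYP-D3(BJ)/def2-SVP the barrier, counted from the separated molecules, rises by 10.3 kcal/mol; both barriers are in electronic energy in the gas phase. Then from B3LYP-D3(BJ)/def2-SVP to ωB97X-D/def2-TZVP//B3LYP-D3(BJ)/def2-SVP the barrier, counted from the separated molecules, rises by 8.2 kcal/mol; both barriers are in electronic energy in the gas phase.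

A continuum medium comes last. Going from the gas phase to a conductor-like polarizable continuum model of acetonitrile at B3LYP-D3(BJ)/def2-SVP, in electronic energy, raises the barrier, counted from the separated molecules, by 1.1 kcal/mol. With the second model of that medium, going from the gas phase to the SMD (solvation model based on density) continuum model of acetonitrile at B3LYP-D3(BJ)/def2-SVP, in electronic energy, moves the barrier, counted from the separated molecules, by 0.8 kcal/mol: the two values count as about the same. Going from the gas phase to a conductor-like polarizable continuum model of toluene at B3LYP-D3(BJ)/def2-SVP, in electronic energy, moves the barrier, counted from the separated molecules, by 0.7 kcal/mol: the two values count as about the same. With the second model of this medium, going from the gas phase to the SMD (solvation model based on density) continuum model of toluene at B3LYP-D3(BJ)/def2-SVP, in electronic energy, moves the barrier, counted from the separated molecules, by 0.5 kcal/mol: the two values count as about the same.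

The path closes on a -0.2 kcal/mol reaction energy at ωB97M-V/def2-TZVP//B3LYP-D3(BJ)/def2-SVP in the gas phase, in electronic energy, between the minima at the two ends of the path. Its geometry level reports a 3.9 kcal/mol reaction energy at B3LYP-D3(BJ)/def2-SVP in the gas phase, in electronic energy, between the minima at the two ends of the path. The relaxed molecules show a -3.9 kcal/mol reaction energy at ωB97M-V/def2-TZVP//B3LYP-D3(BJ)/def2-SVP in the gas phase, in electronic energy, between the separate, relaxed molecules of the two sides. The blind forecast of -7.0 kcal/mol for the reaction energy in electronic energy between the separate, relaxed molecules of the two sides at ωB97M-V/def2-TZVP//B3LYP-D3(BJ)/def2-SVP in the gas phase turned out 3.1 kcal/mol too low.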